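Notes to self on the azide plus alkyne ring closure, `N#CC[N:9]=[N+:3]=[N-:2].c1cncc([C:4]#[CH:8])c1>>N#CC[n:9]1[n:3][n:2][cH:8][c:4]1-c1cccnc1`.

Start with what sits where. The azide `N#CC[N:9]=[N+:3]=[N-:2]` carries a cyanomethyl group on N9; N3 is the middle nitrogen with the formal positive charge, and N2 is the terminal nitrogen with the formal negative charge. The alkyne `[CH:8]#[C:4]c1cccnc1` is terminal. C8 bears the hydrogen, and C4 is joined to the pyridine ring at a carbon next but one to the ring nitrogen. In the product `N#CC[n:9]1[n:3][n:2][cH:8][c:4]1-c1cccnc1` the substituted nitrogen N9 is bonded to the pyridyl-bearing carbon C4, so the cyanomethyl group and the pyridyl group end up on neighbouring ring atoms of a five-membered triazole.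

Bond bookkeeping from the drawings: N9-C4 forms and N2-C8 forms. The triple bond C4-C8 ends up as a ring bond of the triazole, and the formal charges on N3 and N2 are gone in the product.

Questions to carry along the path. How high is the barrier? Where on the path does the transition state lie? How does each of the two new bonds stand at the start and at the end of the stretch, and where does each reach the midpoint of its change? Does the path have an intermediate stop?

Conventions, said once. For the energies, the level is B3LYP-D3(BJ)/def2-SVP in the gas phase and the energies are given in electronic energy, unless something else is named; a barrier is counted from the complex of the two partners. For the bonding numbers, bond orders are Wiberg bond orders in the IAO basis and charges are IAO charges.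

Reactant end. The things to look at are the two gaps between the azide termini and the alkyne carbons, and the energy already spent there: at 3% of the stretch of the path in which the bonds change the electronic energy at B3LYP-D3(BJ)/def2-SVP in the gas phase is 13.3 kcal/mol above the complex of the two partners, with N9-C4 at 2.49 Å (bond order 0.07), N2-C8 at 2.43 Å (0.09).

Next, the top of the profile. In the calculation the transition state comes at 28% of the stretch of the path in which the bonds change, and judged by how far the bond changes have come, the transition state is early. The climb at the geometry level comes out as a barrier in electronic energy above the complex of the two partners at B3LYP-D3(BJ)/def2-SVP in the gas phase that comes to 19.2 kcal/mol. The single-point refinement on the same geometries gives a barrier in electronic energy above the complex of the two partners at ωB97M-V/def2-TZVP//B3LYP-D3(BJ)/def2-SVP in the gas phase that comes to 23.5 kcal/mol.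

Now the two new bonds, each taken on its own. Following the bond orders along the path, N9-C4 reaches half of its change at 59% of the stretch of the path in which the bonds change. For the other contact, N2-C8 reaches half of its change at 49% of that stretch.

On the question of a stop on the way, the path runs in one stage.

Product end. What to check here is whether both contacts have the lengths of ring bonds and where the energy stands relative to the complex: at 96% of the stretch of the path in which the bonds change the electronic energy at B3LYP-D3(BJ)/def2-SVP in the gas phase is 50.7 kcal/mol below the complex of the two partners, with N9-C4 at 1.49 Å (bond order 1.11), N2-C8 at 1.40 Å (1.26).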